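The bonds we have to make and break stand in `[C-:9]#[O+:8].N[C:3](=O)[N:1]=C=O>>N[C:3](=O)[C:9](=[O:8])[N:1]=C=O`: C9-C3 and C9-N1 form, and C3-N1 breaks. C9-O8 is drawn as a triple bond on the left and as a double bond on the right. Let us read the drawing slowly. On the left, C3 carries the amino group and a carbonyl oxygen and is joined to N1, and N1 carries the isocyanate carbon. On the right, C9 stands between C3 and N1, with O8 on it, so the carbon of carbon monoxide ends up inserted into the C3-N1 bond.

We locate the saddle point and the minima on both sides at B3LYP-D3(BJ)/def2-SVP, and every other level here is a single point on those geometries. At the saddle point, three of the four labelled atoms form a ring, and a bond that changes lies outside it. How high is this saddle point above the two separated molecules? And how far apart do the numbers stand from one level to the next?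

We fix the convention on the board: the level is B3LYP-D3(BJ)/def2-SVP in the gas phase and the energies are given in electronic energy, unless something else is named; a barrier is counted from the separated molecules. Our reference number is a barrier of 54.4 kcal/mol in electronic energy above the separated molecules at B3LYP-D3(BJ)/def2-SVP in the gas phase.

Now we write the single points beneath it, one line each. The first line carries a barrier of 57.3 kcal/mol in electronic energy above the separated molecules at B3LYP/def2-SVP//B3LYP-D3(BJ)/def2-SVP in the gas phase. The second line carries a barrier of 59.5 kcal/mol in electronic energy above the separated molecules at M06-2X/def2-TZVP//B3LYP-D3(BJ)/def2-SVP in the gas phase. The third line carries a barrier of 59.3 kcal/mol in electronic energy above the separated molecules at ωB97M-V/def2-TZVP//B3LYP-D3(BJ)/def2-SVP in the gas phase.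

Let us now take the differences, line by line, in the order we wrote them. Set against B3LYP-D3(BJ)/def2-SVP, B3LYP/def2-SVP//B3LYP-D3(BJ)/def2-SVP raises the barrier, counted from the separated molecules, by 2.9 kcal/mol, both in electronic energy in the gas phase. On the second line, set against B3LYP-D3(BJ)/def2-SVP, M06-2X/def2-TZVP//B3LYP-D3(BJ)/def2-SVP raises the barrier, counted from the separated molecules, by 5.2 kcal/mol, both in electronic energy in the gas phase. And on the third line, set against B3LYP-D3(BJ)/def2-SVP, ωB97M-V/def2-TZVP//B3LYP-D3(BJ)/def2-SVP raises the barrier, counted from the separated molecules, by 4.9 kcal/mol, both in electronic energy in the gas phase.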